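Question: what does the step `COC(=O)[C@H:1](C)[C:7](=O)[N:3]=[N+:5]=[N-:9]>>COC(=O)[C@H:1](C)[N:3]=[C:7]=O.[N:5]#[N:9]` change, bond by bond, and what does the calculation give for it?

The step drawn here, read from left to right, is a Curtius rearrangement.

Answer: C1-N3 forms, while C1-C7 and N3-N5 break. On the left stands one molecule, `COC(=O)[C@H:1](C)[C:7](=O)[N:3]=[N+:5]=[N-:9]`, an acyl azide: its carbonyl carbon C7 carries the azide chain of N3, N5 and N9, drawn with a positive charge on N5 and a negative charge on N9. C1 is a stereocentre bonded to C7; it also bears a hydrogen, a methyl group and the carbonyl carbon of a methyl ester. On the right stand two molecules. One is the isocyanate `COC(=O)[C@H:1](C)[N:3]=[C:7]=O`, in which N3 is singly bonded to C1 and doubly bonded to C7, and C7 is doubly bonded to its oxygen. The other is molecular nitrogen, `[N:5]#[N:9]`, made of N5 and N9 alone. C1 passes from C7 to N3. C7-N3, drawn single in the azide, rises to a double bond. N5-N9 is drawn double on the left and triple on the right, and neither nitrogen bears a formal charge there.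

By reaction energy is meant the difference between the separate, relaxed molecules of the two sides; both levels are run on one set of geometries, from B3LYP-D3(BJ)/def2-SVP; the energies are electronic, in the gas phase. The reaction energy of this step is -45.2 kcal/mol at B3LYP-D3(BJ)/def2-SVP, -50.3 kcal/mol at B3LYP-D3(BJ)/def2-TZVP; that is a shift of -5.1 kcal/mol. For this class (224 counted steps), the same change of level shifts the reaction energy by -4.8 kcal/mol in the median, by -5.4 kcal/mol to -4.5 kcal/mol in eight of ten; this step, one of those counted, lies inside that span. Given a further step of the class, the estimate of the reaction energy at B3LYP-D3(BJ)/def2-TZVP is the value at B3LYP-D3(BJ)/def2-SVP less 4.8 kcal/mol; 0.6 kcal/mol is the margin, that span's farthest reach from its median; that margin is on the change of level alone. Worked on this step, -45.2 kcal/mol less 4.8 kcal/mol makes -50.0 kcal/mol, against -50.3 kcal/mol at B3LYP-D3(BJ)/def2-TZVP; the two values lie 0.3 kcal/mol apart, inside the margin.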